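Let us start with what the two paths share, and that covers every atom you can draw. The diene is `Cl[C:2]([CH:4]=[CH2:5])=[CH2:1]`, with chlorine on C2, and its partner is the cyclic anhydride `O=C1OC(=O)[CH:8]=[CH:7]1`, a ring of five atoms whose carbon-carbon double bond is C7-C8. Written out for one of the paths, the reaction is `Cl[C:2]([CH:4]=[CH2:5])=[CH2:1].O=C1OC(=O)[CH:8]=[CH:7]1>>O=C1OC(=O)[C@H:8]2[CH2:1][C:2](Cl)=[CH:4][CH2:5][C@@H:7]12`. Follow the labels with me. C5-C7 forms and C1-C8 forms, which gives you two new bonds between the molecules. C5-C4 drops to a single bond, C2-C1 drops to a single bond, C7-C8 drops to a single bond, and C4-C2 rises to a double bond. At the transition state the reacting atoms form a ring of six atoms, in one path as in the other.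

Where, then, is the fork? You will find it in the names, exo and endo, which tell how the anhydride approaches the diene. The exo path ends at `O=C1OC(=O)[C@@H]2CC=C(Cl)C[C@H]12`, the endo path at `O=C1OC(=O)[C@@H]2CC(Cl)=CC[C@H]12`. These are mirror images, and the hand drawn is arbitrary, since each path gives both. The list of changing bonds is identical, and three questions stay open. How long are the two new bonds at each saddle point? How high is each barrier? Which of the two approaches does the calculation put in front?

Take the exo path and look at the diene ends. C1 is attached to the carbon that bears chlorine, while C5 is attached to C4, which bears hydrogen. Do the two ends reach the anhydride at equal distance? In the optimised structure, C1-C8 at the exo transition state, 2.22 Å, is shorter than C5-C7, 2.32 Å. Now turn to the endo path and ask the same thing; there, C5-C7 at the endo transition state, 2.30 Å, is longer than C1-C8, 2.23 Å.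

How far along the way do these saddle points stand? A word on the yardstick comes before the answer: bond orders are Wiberg bond orders in the IAO basis, at B3LYP-D3(BJ)/def2-SVP. By that yardstick, the transition state is early in both paths. Setting the two geometries side by side, you find that the two paths are about the same in the C5-C7 distance, the C1-C8 distance, the mean share of their change in bond order that the two forming bonds have made and the synchronicity, all at the transition state.

Geometry is done, and you need energies next. The convention, stated once: energies are given in electronic energy at ωB97M-V/def2-TZVP//B3LYP-D3(BJ)/def2-SVP in the gas phase, unless something else is named, and a barrier is counted from the separated molecules. What does each reaction release? For the exo path the calculation finds a reaction energy of -46.5 kcal/mol in electronic energy between the separate, relaxed molecules of the two sides at ωB97M-V/def2-TZVP//B3LYP-D3(BJ)/def2-SVP in the gas phase on the exo path. Its rival comes to a reaction energy of -47.5 kcal/mol in electronic energy between the separate, relaxed molecules of the two sides at ωB97M-V/def2-TZVP//B3LYP-D3(BJ)/def2-SVP in the gas phase on the endo path. The gap between these two reaction energies can only come from the conformers computed.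

And the barriers, counted from the common zero? Here is the gap you have been waiting for: from the endo path to the exo path the barrier in electronic energy above the separated molecules at ωB97M-V/def2-TZVP//B3LYP-D3(BJ)/def2-SVP in the gas phase goes up by 1.1 kcal/mol, from 14.2 kcal/mol to 15.3 kcal/mol. The verdict follows from the computed numbers: the endo path is favoured over the exo path, of the paths computed. Does the picture look different at the level of the geometries themselves? There, the barrier in electronic energy above the separated molecules at B3LYP-D3(BJ)/def2-SVP in the gas phase on the exo path, 8.8 kcal/mol, is higher than that on the endo path, 7.1 kcal/mol.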